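Groups on the reacting atoms in `O=[C:2]=[CH:1]Br.CC(C)(C)C[CH:6]=[O:5]>>CC(C)(C)C[C@@H:6]1[C@@H:1](Br)[C:2](=O)[O:5]1`: C1 bears a bromine and a hydrogen and is doubly bonded to C2, which otherwise bears just the ketene oxygen. C6 bears a hydrogen and a methylene group, and that methylene carries a tert-butyl group. O5 is doubly bonded to C6 and bears nothing else.

As drawn, from left to right, this step is a [2+2] cycloaddition of a ketene with a carbonyl compound to a beta-lactone.

The first molecule is bromoketene, a two-carbon chain that ends in oxygen at C2 and in bromine at C1. The second is an aldehyde, with C6 as its carbonyl carbon and O5 as its carbonyl oxygen. Neither molecule has a ring or a stereocentre as drawn. Two bonds form in this step. C1-C6 joins the bromine-bearing ketene carbon to the aldehyde carbon, and C2-O5 joins the central ketene carbon to the aldehyde oxygen. C1-C2 drops to a single bond, and C6-O5 drops to a single bond. The ketene oxygen stays doubly bonded to C2, and the carbon-bromine bond stays as drawn. Nothing leaves: every atom of both molecules ends up in the one product. The tert-butyl group and its methylene stay outside the bond changes.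

The product, `CC(C)(C)C[C@H:6]1[O:5][C:2](=O)[C@@H:1]1Br`, holds a new four-membered ring of C1, C2, O5 and C6. C1 is now a stereocentre bearing the bromine and a hydrogen, C6 is a second stereocentre bearing a hydrogen and the methylene side chain, and C2 is the lactone carbonyl carbon.

Both barriers are electronic energies in the gas phase, counted from the separated molecules, on geometries from B3LYP-D3(BJ)/def2-SVP. The barrier of this step: 12.4 kcal/mol at B3LYP-D3(BJ)/def2-SVP; 15.0 kcal/mol at B3LYP-D3(BJ)/def2-TZVP; the move, +2.6 kcal/mol. For that change the class's median is +3.0 kcal/mol over 357 steps computed alike; eight of ten lie between +2.2 kcal/mol and +4.1 kcal/mol; this step lies inside that span. For a next step of this class computed alike: add the class's median to the barrier at B3LYP-D3(BJ)/def2-SVP and allow for 1.1 kcal/mol: so near the sum came to the barrier at B3LYP-D3(BJ)/def2-TZVP in eight of ten or more of these steps. On this step itself 12.4 kcal/mol with the median added gives 15.4 kcal/mol, 0.4 kcal/mol from the 15.0 kcal/mol at B3LYP-D3(BJ)/def2-TZVP: within that allowance.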